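Two bonds have to be made in `C[CH:5]=[N+:1]=[N-:4].CCOC(=O)[C:9]#[CH:2]>>CCOC(=O)[C:9]1=[CH:2][N:4]=[N:1][C@H:5]1C`: C5-C9 and N4-C2. Neither side of the drawing asks for a bond to be broken outright: C5-N1 drops to a single bond, and C9-C2, drawn triple in the starting material, is drawn double in the product. C5 brings its methyl group and C9 its ester group into the product, where C5, N1, N4, C2 and C9 make up a five-membered ring. The step drawn here, read from left to right, is a 1,3-dipolar cycloaddition of a diazo compound to an alkyne.

The saddle point of this step, where the reacting atoms form a ring of five atoms, and the minima on both sides were optimised at B3LYP-D3(BJ)/def2-SVP. Every other level in this discussion is a single point on those geometries. What does going to each of these levels do to the barrier of this one saddle point? How high is the barrier at each level? And what reaction energy belongs to each? The setting, unless another is named: electronic energy, B3LYP-D3(BJ)/def2-SVP, the gas phase, with a barrier measured from the separated molecules.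

Of the three single-point levels, take M06-2X/def2-TZVP to begin with: in electronic energy in the gas phase, the change from B3LYP-D3(BJ)/def2-SVP to M06-2X/def2-TZVP//B3LYP-D3(BJ)/def2-SVP raises the barrier, counted from the separated molecules, by 4.5 kcal/mol. Next comes PBE0-D3(BJ)/def2-SVP: in electronic energy in the gas phase, the change from B3LYP-D3(BJ)/def2-SVP to PBE0-D3(BJ)/def2-SVP//B3LYP-D3(BJ)/def2-SVP moves the barrier, counted from the separated molecules, by 1.0 kcal/mol: the two values count as about the same. The third is PBE0-D3(BJ)/def2-TZVP, which keeps that functional and carries the other basis set: in electronic energy in the gas phase, the change from B3LYP-D3(BJ)/def2-SVP to PBE0-D3(BJ)/def2-TZVP//B3LYP-D3(BJ)/def2-SVP moves the barrier, counted from the separated molecules, by 0.7 kcal/mol: the two values count as about the same.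

Now the barriers themselves, level by level, with the geometry's own level at the head and the others in the same order: the barrier in electronic energy above the separated molecules in the gas phase, always with the saddle point and the minima on both sides as optimised at B3LYP-D3(BJ)/def2-SVP, comes to 5.5 kcal/mol at B3LYP-D3(BJ)/def2-SVP, 10.0 kcal/mol at M06-2X/def2-TZVP, 4.5 kcal/mol at PBE0-D3(BJ)/def2-SVP and 6.2 kcal/mol at PBE0-D3(BJ)/def2-TZVP.

The two ends of the step are a question of their own, and the geometry's own level comes first. The calculation arrives there at a reaction energy of -62.4 kcal/mol in electronic energy between the separate, relaxed molecules of the two sides at B3LYP-D3(BJ)/def2-SVP in the gas phase. The first of the single-point levels returns a reaction energy of -60.3 kcal/mol in electronic energy between the separate, relaxed molecules of the two sides at M06-2X/def2-TZVP//B3LYP-D3(BJ)/def2-SVP in the gas phase. The remaining two yield a reaction energy of -71.2 kcal/mol in electronic energy between the separate, relaxed molecules of the two sides at PBE0-D3(BJ)/def2-SVP//B3LYP-D3(BJ)/def2-SVP in the gas phase and a reaction energy of -67.5 kcal/mol in electronic energy between the separate, relaxed molecules of the two sides at PBE0-D3(BJ)/def2-TZVP//B3LYP-D3(BJ)/def2-SVP in the gas phase.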